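The forecaster thought at once of a cyclobutene opening with a nitrogen in the ring. What is drawn is `C=C=[C:7]1[CH:3]=[N:5][CH2:1]1`: a ring of four atoms, C7, C3, N5 and C1. C7 carries the cumulated chain outside the ring, C3 is doubly bonded to N5, and C1 is a plain methylene. To reach the open chain `C=C=[C:7]=[CH:3][N:5]=[CH2:1]`, C1-C7 breaks, and the double bonds are redrawn around what was the ring.

The forecaster pictured the two ends of the breaking bond twisting in the same sense, so that the new p orbitals on C1 and C7 would overlap with the ring double bond. It reasoned that the nitrogen would make the electrons of that double bond easier to reorganise. It argued that whatever open-shell or charge-separated character would build up on C7 could spread onto the chain outside the ring. From this the forecaster concluded that the climb should come out below that of a plain cyclobutene opening. The forecaster assumed that the twist would need a good deal of stretching before the orbitals could line up, and it expected a C1-C7 gap beyond a single bond yet short of a clean cut. With the old bond partly gone and the new double bonds only partly made, the forecaster judged that the saddle point should be central.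

Now the geometry. The reacting atoms make up a ring of four atoms at the saddle point, and along the path the bonds change in one stage. The optimised starting structure has a C1-C7 distance of 1.54 Å at the reactant end of the path, and the saddle point shows a C1-C7 distance of 2.11 Å at the transition state. On this length, the forecast of 2.12 Å for C1-C7 was 0.01 Å too long, which counts as a hit.

How far have the bonds come at that point? A word on terms: by bond order is meant the Wiberg bond order in the IAO basis, by charge the IAO charge, at B3LYP-D3(BJ)/def2-SVP. The breaking bond is left with a C1-C7 bond order of 0.50 at the transition state, and C1-C7 has made 52% of its change in bond order. Around the rest of the ring the calculation finds a C3-C7 bond order of 1.31, a C3-N5 bond order of 1.56 and a C1-N5 bond order of 1.35. The charges at the two ends of the breaking bond can be followed as well. C7 carries -0.08 e on C7 at the reactant end of the path and -0.12 e on C7 at the transition state. C1 carries -0.12 e on C1 at the reactant end of the path and -0.09 e on C1 at the transition state. As for where the saddle point lies along the path, the blind forecast that the transition state would be central holds: this is a central transition state.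

That leaves the energies, and the convention comes before them: what follows is electronic energy at ωB97M-V/def2-TZVP on geometries from B3LYP-D3(BJ)/def2-SVP in the gas phase wherever nothing else is named, with each barrier counted from the minimum at the reactant end of the path. From the ring to the open chain, the computed balance is a reaction energy of 6.1 kcal/mol in electronic energy between the minima at the two ends of the path at ωB97M-V/def2-TZVP//B3LYP-D3(BJ)/def2-SVP in the gas phase. The climb to the saddle point comes out as a barrier of 37.8 kcal/mol in electronic energy above the minimum at the reactant end of the path at ωB97M-V/def2-TZVP//B3LYP-D3(BJ)/def2-SVP in the gas phase. The blind forecast of 25.0 kcal/mol for the barrier in electronic energy above the minimum at the reactant end of the path at ωB97M-V/def2-TZVP//B3LYP-D3(BJ)/def2-SVP in the gas phase was 12.8 kcal/mol too low.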